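A forecaster working blind could see the structures of both molecules, the bonds that change, the level of theory and the medium; no number of the calculation was in view. The step as drawn runs `C/[CH:9]=[CH:1]/[CH:8]=[CH:3]/Cl.Clc1ccc(C[CH:7]=[O:2])cc1>>C[C@@H:9]1[CH:1]=[CH:8][C@H:3](Cl)[C@@H:7](Cc2ccc(Cl)cc2)[O:2]1`. The step drawn here, read from left to right, is a hetero-Diels-Alder reaction of a diene with a heterodienophile. Partner A is `C/[CH:9]=[CH:1]/[CH:8]=[CH:3]/Cl`, which bears C1, C3, C8 and C9, and partner B is `[O:2]=[CH:7]Cc1ccc(Cl)cc1`, which bears O2 and C7. C9 and C3 are the two ends of the diene, with C9 bearing the methyl group and C3 the chlorine, while C7 and O2 make up the carbonyl group. A six-membered ring of C9, C1, C8, C3, C7 and O2 closes in the product. C3-C7 and C9-O2 are the two new bonds. C8-C1 rises to a double bond, and C3-C8, C1-C9 and C7-O2 drop to single bonds.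

The forecaster reasoned that the carbonyl group would be a poor partner for a diene with no catalyst present. The chlorine was expected to damp the nucleophilicity of the diene, and the methyl group was expected to enrich the other end only mildly. The diene would also have to adopt its s-cis shape at some cost. The two partners were thought to be only weakly polarized toward each other. The forecaster concluded that all of this should push the barrier up, and it judged that nothing should bring it down. C7 was expected to be the electrophilic end of the carbonyl group with the larger empty-orbital coefficient. The forecaster reasoned that C3-C7 should therefore form ahead of C9-O2. The forecaster pictured the oxygen engaging C9 only loosely at the saddle point, with C9-O2 considerably longer than C3-C7. The forecaster judged that the transition state should sit about midway between reactants and product.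

The height of the pass comes next. What follows is electronic energy at ωB97M-V/def2-TZVP on geometries from B3LYP-D3(BJ)/def2-SVP in the gas phase, with each barrier counted from the separated molecules, wherever nothing else is named. The calculation gives a barrier of 19.9 kcal/mol above the separated molecules, in electronic energy at ωB97M-V/def2-TZVP//B3LYP-D3(BJ)/def2-SVP in the gas phase. The blind forecast of 27.0 kcal/mol for the barrier in electronic energy above the separated molecules at ωB97M-V/def2-TZVP//B3LYP-D3(BJ)/def2-SVP in the gas phase was 7.1 kcal/mol too high. For the step as a whole there is a reaction energy that comes to -30.8 kcal/mol between the separate, relaxed molecules of the two sides, in electronic energy at ωB97M-V/def2-TZVP//B3LYP-D3(BJ)/def2-SVP in the gas phase. The frontier orbitals of the two partners offer two possible pairings. The gap from the HOMO of partner A to the LUMO of partner B at B3LYP-D3(BJ)/def2-SVP, 5.2 eV, is smaller than the gap from the HOMO of partner B to the LUMO of partner A at B3LYP-D3(BJ)/def2-SVP, 5.6 eV.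

The geometry of the saddle point is the next question. The optimised structure has C3-C7 measuring 2.06 Å at the transition state. The forecast of 2.05 Å for C3-C7 was 0.01 Å too short, which counts as a hit. The same structure has C9-O2 measuring 2.02 Å. The forecast of 2.55 Å for C9-O2 was 0.53 Å too long. For comparison, the ring of the product has C3-C7 measuring 1.53 Å at the product end of the path and C9-O2 measuring 1.42 Å.

Charges are IAO charges and bond orders are Wiberg bond orders in the IAO basis, at B3LYP-D3(BJ)/def2-SVP. The two new bonds appear in the computed structure as C3-C7 with a bond order of 0.46 at the transition state and C9-O2 with a bond order of 0.34. Along the carbon chain of the diene stand C8-C1 with a bond order of 1.45, C3-C8 with a bond order of 1.37 and C1-C9 with a bond order of 1.40. The carbonyl group contributes C7-O2 with a bond order of 1.43. C3-C7 has covered 47% of the way to its product bond order, and C9-O2 has covered 36% of the way to its product bond order. The two forming bonds have made 42% of their change in bond order on average, with a synchronicity of 0.87 at the transition state. On charge, partner A has given up 0.21 e of charge at the transition state, and partner B has taken up 0.21 e of charge at the transition state. The path has a single stage. As for the position of the saddle point along that path, the blind forecast that the transition state would be central holds: the saddle point is central.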